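Student: Can you walk me through which bonds change in this step, and in what way?

Tutor: Gladly, and we begin with the drawing, because much of the answer can be read from it: `Fc1ccccc1[CH2:6][OH:4].COC[CH:8]=[O:5]>>Fc1ccccc1[CH:6]=[O:4].COC[CH2:8][OH:5]`. On the left stands `[OH:4][CH2:6]c1ccccc1F`. Its carbon C6 is bonded to the oxygen O4, which carries H4, and C6 also carries H6 and a second hydrogen. The same carbon is attached to a benzene ring, and the fluorine sits on the ring carbon next to the one bearing C6. The other molecule on the left is `COC[CH:8]=[O:5]`. Its carbon C8 is double-bonded to O5 and carries one hydrogen, and on its other side lies a methylene carbon bearing a methoxy group.

Now compare the two sides of the drawing. H4 is bonded to O4 on the left and to O5 on the right. H6 is bonded to C6 on the left and to C8 on the right. So two bonds break, H6-C6 and O4-H4, and two form, H6-C8 and H4-O5. C6-O4 rises to a double bond, and C8-O5 drops to a single bond. The ring with its fluorine and the methoxy group appear unchanged on the right. As drawn, from left to right, this step is an uncatalysed transfer of two hydrogens from an alcohol to a carbonyl group.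

We need two conventions for the numbers. The setting, unless another is named: electronic energy, B3LYP-D3(BJ)/def2-SVP, the gas phase, with a barrier measured from the complex of the two partners. The bond orders are of Wiberg's kind, in the IAO basis.

Follow the path from the reactant end, and keep your eye on H6 and H4, the two atoms that change partners. In the calculation, 25% into the stretch of the path in which the bonds change, the electronic energy at B3LYP-D3(BJ)/def2-SVP in the gas phase stands at 15.8 kcal/mol above the complex of the two partners; H6-C8 is 1.66 Å long (bond order 0.13), H4-O5 is 1.49 Å long (0.16), H6-C6 is 1.13 Å long (0.79), O4-H4 is 0.99 Å long (0.71).

Where does the transition state lie? 45% of the stretch of the path in which the bonds change lies before the transition state. At the transition state the four forming and breaking bonds stand, on average, at 48% of their change in bond order; under 40% counts as early and over 60% as late, so it is central; the per cent of the stretch measures something else, the place on the way.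

How high does it stand? The calculation finds a barrier of 26.0 kcal/mol at B3LYP-D3(BJ)/def2-SVP in the gas phase, in electronic energy, above the complex of the two partners. Right beside it stands a barrier of 31.9 kcal/mol at ωB97M-V/def2-TZVP//B3LYP-D3(BJ)/def2-SVP in the gas phase, in electronic energy, above the complex of the two partners.

Do the two breaking bonds, H6-C6 and O4-H4, change one after the other or together? Along the path H6-C6 and O4-H4 change together. Along the path the bonds change in one stage.

And how do the two bonds to H4 compare at the transition state? At the transition state, H4-O5 and O4-H4 are about equally far along. For the two bonds to H6, H6-C6 and H6-C8 are about equally far along at the transition state.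

Now turn to H6-C8 and H4-O5, the two new bonds. On the computed path, 95% into the stretch of the path in which the bonds change, the electronic energy at B3LYP-D3(BJ)/def2-SVP in the gas phase stands at 4.6 kcal/mol above the complex of the two partners; H6-C8 is 1.11 Å long (bond order 0.89), H4-O5 is 0.98 Å long (0.77), H6-C6 is 1.99 Å long (0.04), O4-H4 is 1.66 Å long (0.10).

From the point at 95% of that stretch the energy has 5.5 kcal/mol yet to fall to the minimum at the product end of the path. The calculation gives a -0.9 kcal/mol reaction energy at B3LYP-D3(BJ)/def2-SVP in the gas phase, in electronic energy, between the minima at the two ends of the path.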